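What happens to the bonds when this diazo compound meets this alkene, and how high is the barrier?

Good question, and we can take it patiently, starting at the reactant end, where every bond is as drawn on the left of the arrow: `CC(=O)[CH:6]=[N+:9]=[N-:7].CCC[C:3](C)=[CH2:5]>>CCC[C@@:3]1(C)[N:7]=[N:9][C@H:6](C(C)=O)[CH2:5]1`.

As drawn, from left to right, this step is a 1,3-dipolar cycloaddition of a diazo compound to an alkene.

Look at the diazo compound, `CC(=O)[CH:6]=[N+:9]=[N-:7]`. C6 carries one hydrogen and the carbonyl group, and it is joined to N9, which is joined to the end atom N7. The formal charges are drawn as plus on N9 and minus on N7. The other partner, `CCC[C:3](C)=[CH2:5]`, has its double bond between C3 and C5. C5 is a methylene end, and C3 carries a methyl group and a propyl chain.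

Now read the right side of the arrow, `CCC[C@:3]1(C)[CH2:5][C@@H:6](C(C)=O)[N:9]=[N:7]1`, which holds a five-membered ring. Going round it, C6 is joined to N9, N9 to N7, N7 to C3, C3 to C5, and C5 back to C6. Two bonds form: C6-C5 and N7-C3. C6-N9 drops to a single bond. C5-C3 drops to a single bond. N9 and N7 are drawn with a double bond on both sides of the arrow.

We need two conventions for the numbers along the path: unless the sentence names something else, read every energy as electronic energy at B3LYP-D3(BJ)/def2-SVP in the gas phase and every barrier as measured from the complex of the two partners. Likewise, charges are IAO charges and bond orders are Wiberg bond orders in the IAO basis.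

Keep your eye on the pair C6 and C5, and on the pair N7 and C3. The point at 24% of the stretch of the path in which the bonds change has an electronic energy at B3LYP-D3(BJ)/def2-SVP in the gas phase of 18.4 kcal/mol above the complex of the two partners, with 2.40 Å for C6-C5 (bond order 0.18), 2.35 Å for N7-C3 (0.16).

Where does the transition state lie? The transition state lies at 39% of the stretch of the path in which the bonds change.

How high is the barrier there? The climb comes out as a 21.1 kcal/mol barrier at B3LYP-D3(BJ)/def2-SVP in the gas phase, in electronic energy, above the complex of the two partners. Beside it stands a 23.8 kcal/mol barrier at ωB97M-V/def2-TZVP//B3LYP-D3(BJ)/def2-SVP in the gas phase, in electronic energy, above the complex of the two partners.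

How far have the forming bonds come at the transition state? The two forming bonds have made 35% of their change in bond order at the transition state, on average: by that measure (under 40% early, over 60% late) it is early; where it lies on the way, in per cent of the stretch, is another measure.

The path runs in one stage.

Past the transition state, look once more at C6-C5 and N7-C3. The point at 74% of the stretch of the path in which the bonds change has an electronic energy at B3LYP-D3(BJ)/def2-SVP in the gas phase of 4.4 kcal/mol above the complex of the two partners, with 1.81 Å for C6-C5 (bond order 0.83), 1.91 Å for N7-C3 (0.70).

From the point at 74% of that stretch the energy has 24.8 kcal/mol yet to fall to the minimum at the product end of the path.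

The step as a whole has a reaction energy of -20.4 kcal/mol at B3LYP-D3(BJ)/def2-SVP in the gas phase, in electronic energy, between the minima at the two ends of the path. B3LYP-D3(BJ)/def2-SVP puts this step's reaction energy too high: on the same geometries ωB97M-V/def2-TZVP gives -28.8 kcal/mol.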